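`C[Si](C)(C)C[NH2+:1][BH3-:4].[CH2:6]=[O:3]`

Bonds to make and break: H1-O3 forms and H4-C6 forms, while H1-N1 breaks and B4-H4 breaks, all in the same step, and C6-O3 drops to a single bond.

Now the molecules, atom by atom. One reactant is `[BH3-:4][NH2+:1]C[Si](C)(C)C`, a nitrogen-boron compound drawn with a positive formal charge on N1 and a negative formal charge on B4, the two atoms joined by a single bond. N1 carries two hydrogens: H1 and a second one that plays no part here. Its remaining substituent is a trimethylsilylmethyl group, so a methylene carbon sits directly on N1, and the silicon atom with its three methyl groups stands one carbon further out. B4 carries three hydrogens: H4 and two others, and nothing else apart from N1.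

The other reactant is formaldehyde, `[CH2:6]=[O:3]`. C6 has two hydrogens of its own and is double-bonded to O3. Neither atom carries any other group, and the molecule has no charge as drawn.

Two products come out. One is `[BH2:4][NH:1]C[Si](C)(C)C`, neutral as drawn, with the formal charges gone from N1 and B4. The two atoms stay bonded to each other. N1 keeps its second hydrogen and the whole trimethylsilylmethyl group, and none of the bonds within that group changes. B4 keeps its two other hydrogens. The second product is methanol, `[CH3:6][OH:3]`. C6 now has three hydrogens, the former H4 among them, and O3 has the former H1.

Keep in mind for this case: the silicon group sits on a reacting atom, travels through unchanged, and ends up on the nitrogen of the boron-containing product.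

A card of this reaction's class is counted over 43 reactions that we have computed ourselves, each with a path that joins its two ends; each is, as drawn, a transfer of two hydrogens from an amine borane to a carbonyl group; all of them pair ammonia borane or an amine borane with an aliphatic aldehyde. The level is ωB97M-V/def2-TZVP//B3LYP-D3(BJ)/def2-SVP in the gas phase, the energies are electronic, and a barrier counts from the separated molecules. Eight of ten barriers of the card lie between 0.8 kcal/mol and 5.4 kcal/mol; the median is 2.9 kcal/mol. With each member left out in turn, the median of the others misses its barrier by 1.8 kcal/mol on the mean and comes within two kcal/mol for 65% of them. Made without this reaction, the estimate is 2.9 kcal/mol. Calculated, the barrier is 3.5 kcal/mol. This barrier lies inside the span in which eight of ten of the card's barriers lie. At 0.6 kcal/mol too low, the estimate's miss is smaller than the card's mean error of 1.8 kcal/mol. At the saddle point, H1-O3 measures 1.33 Å to 1.41 Å in eight of ten of the card's reactions, 1.38 Å by the card's estimate and 1.42 Å in the calculation; H4-C6 measures 1.36 Å to 1.42 Å in eight of ten of the card's reactions, 1.39 Å by the card's estimate and 1.40 Å in the calculation; H1-N1 measures 1.13 Å to 1.16 Å in eight of ten of the card's reactions, 1.14 Å by the card's estimate and 1.11 Å in the calculation; B4-H4 measures 1.35 Å to 1.38 Å in eight of ten of the card's reactions, 1.37 Å by the card's estimate and 1.37 Å in the calculation. As judged by how far its bonds have changed, the saddle point is early.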